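`C#[C:3]/[C:6](=[C:5](/N)O)[NH2:1]`

Which bonds have to be made and broken among C3, C5 and C6? You read them off this reaction: `C#[C:3]/[C:6](=[C:5](/N)O)[NH2:1]>>C#[C:3][C:5](N)(O)[C-:6]=[NH2+:1]`. What changes in this step is this: a carbon-carbon bond forms, a carbon-carbon bond breaks, a carbon-nitrogen single bond becomes a double bond and a carbon-carbon double bond becomes a single bond; the class of this step holds steps that start from one molecule, taken from a public data set and computed anew, that share one pattern of such changes with it. In the steps of one class the same bonds change and the same ones share an atom; the members have at most 10 non-hydrogen atoms.

What are you starting from? It is an open chain with one carbon-carbon double bond, between C5 and C6, and one triple bond, in the ethynyl group that C3 belongs to. C6 carries that ethynyl group through C3, and it carries the amino group of N1. C5 carries an amino group and a hydroxyl group. Neither C5 nor C6 bears a hydrogen.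

And what happens to those atoms? The C6-C3 bond breaks and the C5-C3 bond forms in the same step. Three of the four labelled atoms form a ring at the saddle point, with the fourth outside it. C5-C6 drops to a single bond, and C6-N1 rises to a double bond.

What is new in the product? C5 bears the ethynyl group through the new bond to C3, beside its amino and hydroxyl groups. C6 has C5 and N1 as its two neighbours and a formal negative charge, and N1 has a formal positive charge.

Measured from the minimum at the reactant end of the path, the two barriers share one level, B3LYP-D3(BJ)/def2-SVP in the gas phase, which also gave geometries and harmonic frequencies; in this class one molecule passes through the saddle point. The energy that vibrations keep at absolute zero, the zero-point energy, differs between starting point and saddle point: that difference is added to the electronic barrier. In electronic energy the barrier is 74.8 kcal/mol, with zero-point energy 72.5 kcal/mol: this step's correction comes to -2.3 kcal/mol. In the 110 steps counted for this class the median correction is -2.0 kcal/mol, four in five from -2.6 kcal/mol to -1.6 kcal/mol; this step's correction lies inside that range. The rule to carry over: electronic barrier less 2.0 kcal/mol gives the barrier with zero-point energy, within 0.6 kcal/mol for at least four in five counted steps. 74.8 kcal/mol less 2.0 kcal/mol leaves 72.8 kcal/mol; computed: 72.5 kcal/mol; the gap, 0.3 kcal/mol, lies inside the margin.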